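In `C[C:8](=[CH2:7])[CH2:6][S@@:1](C)=[N:5]C(=O)c1cccc(F)c1>>C[C:8]([CH2:7][N:5](C(=O)c1cccc(F)c1)[S:1]C)=[CH2:6]` the bond to make is C7-N5 and the bond to break is C6-S1. As drawn, from left to right, this step is a [2,3] rearrangement of an allyl sulfilimine to an N-allyl sulfenamide. Reading the left side as a synthetic chemist, I start at sulfur. S1 carries a methyl group, the methylene carbon C6 and a double bond to N5. N5 carries an acyl group through its carbonyl carbon: a benzoyl group whose benzene ring has a fluorine meta to the carbonyl. C6 is joined to C8, and C8 carries a methyl group and a double bond to the terminal methylene C7. S1 is drawn with a defined configuration in the reactant. The reacting atoms make a chain that runs N5, S1, C6, C8, C7, with nitrogen at one end and the alkene methylene at the other. Along this chain, C7-C8 drops to a single bond and C8-C6 rises to a double bond. In the product N5 bears three groups: the acyl group, C7 and S1, with a single bond to sulfur. S1 now holds two substituents, N5 and its methyl group, and carries no stereo mark. C6 is the terminal methylene of the new alkene, and C7 is a methylene group on nitrogen. Both barriers are electronic energies in the gas phase, counted from the reactant at its lowest located minimum, on geometries from B3LYP-D3(BJ)/def2-SVP. 19.0 kcal/mol at B3LYP/def2-SVP, 15.6 kcal/mol at B3LYP-D3(BJ)/def2-SVP: this step's barrier moves by -3.4 kcal/mol between the two. Computed alike, 70 steps of its class show a median move of -2.0 kcal/mol; eight of ten moves range from -3.3 kcal/mol to -0.8 kcal/mol: this step lies under the lower end of that span. What carries over to a next step computed alike is the barrier at B3LYP/def2-SVP plus the class's median, with an allowance of 1.3 kcal/mol, as an estimate of the barrier at B3LYP-D3(BJ)/def2-SVP: in the class itself that held for eight of ten or more of the steps. If nothing is added, this step's barrier at B3LYP/def2-SVP is 3.4 kcal/mol off the one at B3LYP-D3(BJ)/def2-SVP; the class's median added gives a sum of 17.0 kcal/mol, 1.4 kcal/mol away: outside the allowance. This step belongs to the 70 steps counted. On the same geometries the more reliable ωB97M-V/def2-TZVP gives this step a barrier of 27.2 kcal/mol.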